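`Br[c:7]1[cH:8][cH:5]o[cH:4]1.C[N:3]=[O:2]>>C[N:3]1[C@@H:5]2O[C@@H:4]([C:7](Br)=[CH:8]2)[O:2]1`

`CO[c:7]1[cH:8][cH:5]o[cH:4]1.C[N:3]=[O:2]>>CO[C:7]1=[CH:8][C@H:5]2O[C@@H:4]1[O:2][N:3]2C`

The two reactions shown share their class: either one, taken from left to right as drawn, is a hetero-Diels-Alder reaction of a diene with a heterodienophile.

In the bromo member and the methoxy member alike, the left-hand side holds two separate molecules: nitrosomethane, with its methyl group on N3 and a double bond between N3 and O2, and a furan ring with one substituent on C7. C4 and C5 are the two ring carbons bound to the ring oxygen, and C8 stands between C5 and C7. The right-hand side of each reaction is one bicyclic molecule. Two bonds form, C5-N3 and C4-O2, and no atom leaves. A six-membered ring of C5, N3, O2, C4, C7 and C8 closes, with the ring oxygen bridging C4 and C5. N3-O2 drops to a single bond, as do C5-C8 and C7-C4, while C8-C7 rises to a double bond. The one change from member to member is the group on C7: a bromine atom in the bromo member, and a methoxy group, bound through its oxygen, in the methoxy member. On both sides of both reactions that group stands on C7, an atom whose ring bonds change. C4, which carries the new bond to O2, is the neighbour of C7. C5, which carries the new bond to N3, stands two bonds from C7 by way of C8.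

For both members the reaction energy is taken between the separate, relaxed molecules of the two sides, right-hand side less left-hand side; a difference of 1.0 kcal/mol or less is too close to call; above that, the lower reaction energy is the more negative or less positive one; the level B3LYP-D3(BJ)/def2-SVP and electronic energy are common to the four reaction energies; the structures of reactants and products were optimised once, in the gas phase, and both media use them.

In the gas phase, -5.3 kcal/mol is computed as the reaction energy of the bromo member, -9.2 kcal/mol as that of the methoxy member: a difference of 3.9 kcal/mol, and the methoxy member lies lower.

In a conductor-like polarizable continuum model of toluene the bromo member shows a reaction energy of -5.3 kcal/mol, the methoxy member one of -9.2 kcal/mol; the two differ by 3.9 kcal/mol, with the methoxy member the lower.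

The difference, the methoxy member's reaction energy less the bromo member's, is itself a reaction energy: that of a formal exchange, the methoxy member's reaction run forwards and the bromo member's run backwards.

From the gas phase to the conductor-like model of toluene, 0.0 kcal/mol is the shift of the bromo member's reaction energy and 0.0 kcal/mol that of the methoxy member's: the difference stays at -3.9 kcal/mol, the same to the tenth.

For this class the count runs over 479 pairs, which draw on 470 reactions: one reaction energy shifts by 1.1 kcal/mol and a pair's difference by 0.3 kcal/mol (median sizes); in eight pairs out of ten the difference changes by 0.7 kcal/mol at most; 337 pairs can be ranked in the gas phase, and in the conductor-like model of toluene the ranking is unchanged in 324, reversed in none and lost, as too close, in 13; that count includes this pair.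

Looking ahead to the next pair of this class, no correction is applied: the difference in the gas phase is taken over in the conductor-like model of toluene, and eight times out of ten that misses by 0.7 kcal/mol or less; of the 337 ranked pairs the ranking survives in 324; single reaction energies are shifted at least twice as much, 1.1 kcal/mol against 0.3 kcal/mol in the median; what is measured is the change of medium, not the error of the continuum model.

In this pair the difference is the same to the tenth at both settings, within the rule's 0.7 kcal/mol; the ranking is the same both times: the methoxy member lies lower in the gas phase and in the conductor-like model of toluene.

How often such an estimate holds was counted on some computed cases of the class; for further cases it may hold less often.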